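`CCOC(=O)[C@:7](C)([CH2:6][CH:8]=[CH2:2])[CH:3]=[CH2:9]`

A: Look at what sits on the quaternary carbon C7 in `CCOC(=O)[C@:7](C)([CH2:6][CH:8]=[CH2:2])[CH:3]=[CH2:9]>>CCOC(=O)/[C:7](C)=[CH:3]/[CH2:9][CH2:2][CH:8]=[CH2:6]`: an ethyl ester group, a methyl group, an allyl arm joined through C6, and a vinyl group joined through C3.

B: And where are the two carbon-carbon double bonds?

A: One is C2-C8, in the allyl arm, and the other is C3-C9, in the vinyl group. C2 and C9 are terminal methylene carbons, and C6 is the methylene carbon attached to C7. Reading from C2 through C8, C6, C7 and C3 to C9 gives an open chain of six carbons with a double bond at each end.

B: What does the product demand of that chain?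

A: The product has C2 bonded to C9, so C2-C9 forms. It has C6 detached from C7, so C6-C7 breaks.

B: And the two double bonds?

A: C8-C6 rises to a double bond and C7-C3 rises to a double bond. C2-C8 drops to a single bond and C3-C9 drops to a single bond.

B: Where does that leave the ester and methyl groups?

A: Both stay on C7. In the product, the C7-C3 double bond stands next to the ester carbonyl, and the C8-C6 double bond is a terminal alkene. C7 is a stereocentre in the reactant as drawn, and in the product it is an alkene carbon. Reactant and product are isomers.

B: What shape do the reacting atoms take on the way?

A: In the optimised transition state, C2, C8, C6, C7, C3 and C9 form a ring of six atoms, a chair.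

B: How high is that saddle point?

A: Each number in a solvent rests on single points at the gas-phase geometries, in electronic energy at B3LYP-D3(BJ)/def2-SVP, and is set against the gas phase; the barrier is counted from the minimum at the reactant end of the path; up to 0.5 kcal/mol counts as about the same. The calculation gives a barrier of 25.6 kcal/mol in the gas phase.

B: In acetonitrile the conductor-like model raises the barrier by 0.1 kcal/mol and SMD lowers it by 0.1 kcal/mol: both count as about the same as in the gas phase.

A: In toluene the conductor-like model raises the barrier by 0.1 kcal/mol and SMD lowers it by 0.3 kcal/mol: both count as about the same as in the gas phase.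

B: Acetonitrile and toluene leave the barrier about where the other does, 0.0 kcal/mol apart, both in the conductor-like model.

A: By charge is meant the IAO charge.

B: The labelled atoms are the six chain carbons C2, C8, C6, C7, C3 and C9 as drawn, where C2-C9 forms, C6-C7 breaks, C8-C6 and C7-C3 rise to double bonds, and C2-C8 and C3-C9 drop to single bonds.

A: Signs aside, the labelled atoms bear about as much charge at the transition state as at the reactant end of the path.

B: Take 100 steps computed alike whose labelled atoms bear about as much charge, signs aside, at the transition state: acetonitrile in the conductor-like model lowers the barrier in 51 of them, leaves it about the same in 33 and raises it in 16; this step is among the 33 with about the same barrier; in SMD acetonitrile leaves this step's barrier about the same. On the same geometries the more reliable ωB97M-V/def2-TZVP gives this step a gas-phase barrier of 33.5 kcal/mol.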